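The forecaster pictured a single pericyclic shift on seeing `CO[C:4](=[CH2:3])[O:6][CH2:9][C:1](N(C)C)=[CH2:2]` and `CO[C:4]([CH2:3][CH2:2][C:1](N(C)C)=[CH2:9])=[O:6]`. What can be read off the drawings without any guess? C3 is the methylene end of a double bond to C4. C4 carries a methoxy group and O6. O6 is joined to C9, C9 to C1, and C1 carries the dimethylamino group and a double bond to the methylene carbon C2. In the product C3-C2 is a new bond, O6-C9 is lost, C4-O6 rises to a double bond and C9-C1 rises to a double bond. C3-C4 drops to a single bond and C1-C2 drops to a single bond. The reacting atoms make a ring of six atoms at the saddle point, and its shape is a boat.

How high should the climb be? The forecaster reasoned from a parent rearrangement of the same type as its reference. It thought that the methoxy group on C4 should bring the barrier down. It reasoned that the dimethylamino group on C1 should help as well by feeding the emerging double bond. The boat shape was expected to cost something again, so the guessed barrier would lie between the reference and an accelerated chair.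

How long should the two changing bonds be at the top? The forecaster thought that the methoxy group would push the bond-forming part somewhat forward. It reasoned that the amino group should loosen the carbon-oxygen bond a little. From these two pushes the forecaster concluded that bond making and bond breaking would stay in balance, and it expected a central transition state.

What has to be known before any of this can be weighed? The geometry of the saddle point comes before everything else, and it must be a true saddle point. The optimised structure has a single imaginary frequency of 424i cm-1. Where does the new carbon-carbon contact stand in it? The answer is C3-C2 measuring 2.52 Å at the transition state, against C3-C2 measuring 1.54 Å at the product end of the path. On this distance, the blind forecast of 2.15 Å for C3-C2 at the transition state is 0.37 Å shorter than the calculated value. And the bond that has to go? It starts as O6-C9 measuring 1.42 Å at the reactant end of the path, and the saddle point shows O6-C9 measuring 1.90 Å at the transition state. The forecast of 1.95 Å for O6-C9 is 0.05 Å longer than the calculated value and counts as a hit.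

Lengths of two different kinds of bond are awkward to set side by side. A common scale is needed, and its meaning has to be fixed: by bond order is meant the Wiberg bond order in the IAO basis, by charge the IAO charge, at B3LYP-D3(BJ)/def2-SVP. On that scale the calculation finds a bond order of 0.25 for C3-C2 at the transition state and a bond order of 0.45 for O6-C9. How far is that along each bond's own way? For the one, C3-C2 has covered 25% of the way to its product bond order; for the other, O6-C9 has covered 51% of the way to its product bond order. On this scale bond breaking runs ahead of bond making, rather than staying in balance with it as forecast. Does the motion over the top tell the same thing about who is moving? In the vibration, O6-C9 makes up 61% of the stretching of the two forming and breaking bonds in the imaginary mode. What of the pair as a whole? The answer is that on average the two forming and breaking bonds stand at 38% of their change in bond order at the transition state. Turning to where the saddle point lies on the way: the blind forecast that the transition state would be central does not hold: this is an early transition state.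

Only the height is left. A height means nothing until it is said what is counted and from where: the level is ωB97X-D/def2-TZVP//B3LYP-D3(BJ)/def2-SVP in the gas phase and the energies are given in electronic energy with zero-point energy, unless something else is named; a barrier is counted from the reactant at its lowest located minimum. What lies on the far side? The step ends with a reaction energy of -36.9 kcal/mol in electronic energy with zero-point energy between the separate, relaxed molecules of the two sides at ωB97X-D/def2-TZVP//B3LYP-D3(BJ)/def2-SVP in the gas phase. The climb itself comes out as a 29.0 kcal/mol barrier in electronic energy with zero-point energy above the reactant at its lowest located minimum at ωB97X-D/def2-TZVP//B3LYP-D3(BJ)/def2-SVP in the gas phase. As to that figure, the blind forecast of 26.0 kcal/mol for the barrier in electronic energy with zero-point energy above the reactant at its lowest located minimum at ωB97X-D/def2-TZVP//B3LYP-D3(BJ)/def2-SVP in the gas phase lies 3.0 kcal/mol under the calculated value.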